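`N#C[C@H](CO)[NH:2][CH3:9]`

Two bonds change in this step: N2-H9 forms and C9-H9 breaks. The starting material is `[CH3:9][NH:2][C@H](C#N)CO`, a secondary amine whose nitrogen N2 carries a methyl group, C9, on one side and a stereocentre on the other; that stereocentre bears a cyano group and a hydroxymethyl group. One hydrogen of the methyl group, H9, moves over to the neighbouring nitrogen. The product as drawn is `[CH2-:9][NH2+:2][C@H](C#N)CO`, with a formal positive charge on N2 and a formal negative charge on C9, the two charged atoms directly bonded. With labels, the whole event reads `N#C[C@H](CO)[NH:2][CH3:9]>>N#C[C@H](CO)[NH2+:2][CH2-:9]`.

C9 and N2 are already joined, so the hydrogen travels between two adjacent atoms, and the reacting atoms N2, C9 and H9 make a ring of three at the saddle point. The cyano and hydroxymethyl groups sit one atom away from N2 and take no part in the bond changes as drawn.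

What does the geometry look like when the hydrogen is in transit? All results below come from B3LYP-D3(BJ)/def2-SVP in the gas phase. At this level the saddle point shows N2-H9 at 1.10 Å and C9-H9 at 1.50 Å at the transition state. For reference, the calculation gives C9-H9 at 1.10 Å at the reactant end of the path and N2-H9 at 1.03 Å at the product end of the path.

How much bonding is left on each side of the hydrogen? In bond-order terms, the Wiberg bond order (IAO basis) of C9-H9 at the transition state, 0.27, is smaller than that of N2-H9, 0.61. Where does that place the saddle point between the two ends? The model finds a mean progress of 71% over the two forming and breaking bonds (by Wiberg bond order) at the transition state, and the transition state is late.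

Does negative charge already gather on the carbon that gives up its hydrogen? The starting amine has C9 carrying an IAO charge of -0.28 e at the reactant end of the path, and then the calculation gives C9 carrying an IAO charge of -0.59 e at the transition state.

Is the vibration that carries the system across really the hydrogen moving? The calculation finds a single imaginary frequency of 1295i cm-1, and within it C9-H9 makes up 79% of the motion in the imaginary mode.

Now the cost, and where the step ends. This level of theory gives a barrier of 89.7 kcal/mol in electronic energy above the minimum at the reactant end of the path, and next to it a reaction energy of 72.4 kcal/mol in electronic energy.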